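`FC(F)[C:6]#[N+:4][S-:3].C[CH:8]=[O:7]>>C[C@@H:8]1[S:3][N:4]=[C:6](C(F)F)[O:7]1`

`[CH:6]#[N+:4][S-:3].C[CH:8]=[O:7]>>C[C@@H:8]1[S:3][N:4]=[CH:6][O:7]1`

The pair shown is made of two reactions of a single class: from left to right as drawn, a 1,3-dipolar cycloaddition of a nitrile sulfide to a carbonyl group each time.

The difluoromethyl member carries a difluoromethyl group on C6, and the hydrogen member carries a hydrogen atom there. On the left-hand side of each reaction stand two molecules: a nitrile sulfide, with a chain of C6, N4 and S3, a positive formal charge on N4 and a negative one on S3; and acetaldehyde, whose carbonyl group is made up of C8 and O7. On the right-hand side of each stands one neutral molecule with a five-membered ring. Its ring atoms, in sequence, are C8, S3, N4, C6 and O7. This molecule has two bonds absent from the left-hand side: C6-O7 and S3-C8. C6-N4, a triple bond on the left-hand side, is a double bond on the right-hand side, and O7-C8 drops to a single bond; no bond is lost. The changed group stands directly on C6 on both sides, an atom whose bonds change.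

Reaction energies are ranked with their signs, the more negative being the lower, and not ranked at 1.0 kcal/mol or less apart; the same structures, those optimised at B3LYP-D3(BJ)/def2-SVP, are used at both levels; for both members the reaction energy is taken between the separate, relaxed molecules of the two sides, right-hand side less left-hand side; what is compared throughout is the electronic reaction energy in the gas phase.

At B3LYP/def2-SVP, -32.9 kcal/mol is computed as the reaction energy of the difluoromethyl member, -30.8 kcal/mol as that of the hydrogen member: the difluoromethyl member is lower in reaction energy by 2.1 kcal/mol.

The difluoromethyl member has a reaction energy of -38.5 kcal/mol at B3LYP-D3(BJ)/def2-SVP, the hydrogen member one of -35.6 kcal/mol; the two differ by 2.9 kcal/mol, with the difluoromethyl member the lower.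

The difference, the hydrogen member's reaction energy less the difluoromethyl member's, is itself a reaction energy: that of a formal exchange, the hydrogen member's reaction run forwards and the difluoromethyl member's run backwards.

Between B3LYP/def2-SVP and B3LYP-D3(BJ)/def2-SVP the shifts in reaction energy are -5.6 kcal/mol for the difluoromethyl member, -4.8 kcal/mol for the hydrogen member; that takes the difference from +2.1 kcal/mol to +2.9 kcal/mol: a change of 0.8 kcal/mol.

Within the class (38 counted pairs from 36 reactions), this change of level shifts a reaction energy by 7.3 kcal/mol and the difference within a pair by 0.8 kcal/mol, median sizes; in eight pairs out of ten the difference changes by at most 1.2 kcal/mol; a lower member is named at B3LYP/def2-SVP in 29 pairs; at B3LYP-D3(BJ)/def2-SVP that member stays lower in 29, gives way in none, and the call is too close in none; that count includes this pair.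

If the pair is a new one of this class, carry the difference at B3LYP/def2-SVP over unchanged; eight times out of ten the difference at B3LYP-D3(BJ)/def2-SVP lies within 1.2 kcal/mol of that; the ranking is kept in 29 of 29 ranked pairs; for a single reaction energy the median shift is 7.3 kcal/mol, two times the difference's 0.8 kcal/mol or more; whether either level is right in itself, these counts do not say.

This pair: a change of 0.8 kcal/mol in the difference, within the 1.2 kcal/mol that covers eight pairs in ten; the ranking is the same both times: the difluoromethyl member lies lower at B3LYP/def2-SVP and at B3LYP-D3(BJ)/def2-SVP.

How often such an estimate holds was counted on some computed cases of the class; for further cases it may hold less often.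

With the geometries unchanged, a better level, ωB97M-V/def2-TZVP, gives reaction energies of -47.2 kcal/mol for the difluoromethyl member and -42.4 kcal/mol for the hydrogen member.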